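`[N-:3]=[N+:5]=[O:6].CC(=O)[C:1]1=[CH:2]CCCC1`

O6-C1 and N3-C2 are the two bonds to make in `[N-:3]=[N+:5]=[O:6].CC(=O)[C:1]1=[CH:2]CCCC1>>CC(=O)[C@:1]12CCCC[C@H:2]1[N:3]=[N:5][O:6]2`. As drawn, from left to right, this step is a 1,3-dipolar cycloaddition of nitrous oxide to an alkene. Nothing has to break outright: C1-C2 drops to a single bond, and O6-N5 drops to a single bond.

On the left, nitrous oxide is a three-atom chain with N5 in the middle, N3 at one end and O6 at the other; the drawing puts a formal negative charge on N3 and a formal positive charge on N5. Its partner, `CC(=O)[C:1]1=[CH:2]CCCC1`, is a six-membered carbon ring whose one ring double bond is C1-C2. C1 carries an acetyl group, a methyl ketone attached through its carbonyl carbon, and C2 carries one hydrogen.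

On the right stands a single molecule, `CC(=O)[C@:1]12CCCC[C@H:2]1[N:3]=[N:5][O:6]2`, with no formal charges. It is bicyclic: the six-membered carbon ring shares C1-C2 with a new five-membered ring made of C1, C2, N3, N5 and O6, and a double bond joins N3 and N5 in that ring. C1 has four bonds to non-hydrogen atoms: O6, C2, the acetyl carbon and a ring carbon. Both C1 and C2 are drawn as stereocentres.

The geometries come from B3LYP-D3(BJ)/def2-SVP and stay the same at both levels; by reaction energy is meant the difference between the separate, relaxed molecules of the two sides; the comparison is of electronic energies in the gas phase. For this step the calculation gives a reaction energy of -6.6 kcal/mol at M06-2X/def2-TZVP and of -9.7 kcal/mol at ωB97M-V/def2-TZVP; that is a shift of -3.1 kcal/mol. In this class, with 152 steps counted, the same change of level shifts the reaction energy by -2.5 kcal/mol in the median, by -3.0 kcal/mol to -1.8 kcal/mol in eight of ten; this step, one of those counted, lies under that span. On a further step of the class, take 2.5 kcal/mol off the value at M06-2X/def2-TZVP, and the result estimates its reaction energy at ωB97M-V/def2-TZVP, usually to within 0.7 kcal/mol, as far as that span reaches from the median; what the margin covers is the shift's spread among the counted steps, not the error of either level. Worked on this step, -6.6 kcal/mol less 2.5 kcal/mol makes -9.1 kcal/mol; at ωB97M-V/def2-TZVP the calculation gives -9.7 kcal/mol, 0.6 kcal/mol away, inside the margin; since the margin is the span's longer side, a step beyond the end nearer the median can still lie inside it.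

How often such an estimate holds was counted on some computed cases of the class; for further cases it may hold less often.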